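The bonds to be made and broken in this step are read from the labelled reaction `C/[CH:5]=[N:1]\[C:3](C)=[CH:9]/N>>C[CH:5]1[N:1]=[C:3](C)[CH:9]1N`. The bonds that change in this step: a carbon-carbon bond forms, a carbon-nitrogen single bond becomes a double bond, a carbon-carbon double bond becomes a single bond and a carbon-nitrogen double bond becomes a single bond; the members of its class, steps that start from one molecule, drawn from a public data set and recomputed here, share this pattern. Of a structure only the changing bonds, and which of them have an atom in common, decide on membership; 10 non-hydrogen atoms is the largest member's size. C9-C5 is the bond to be made, and no bond is broken outright: the other three changes are changes of order along one chain. The reactant is an open-chain molecule whose four reacting atoms run C5, N1, C3, C9, with double bonds at C5-N1 and C3-C9 and a single bond at C3-N1 between them. The two double bonds are joined through N1, so the nitrogen stands inside the chain and carries no substituent. C5, at one end, bears a methyl group and a hydrogen. C3 bears a methyl group. C9, at the other end, bears an amino group and a hydrogen. C9-C5 forms between the two chain ends, C3-C9 drops to a single bond, C5-N1 drops to a single bond, and C3-N1 rises to a double bond. At the saddle point the reacting atoms form a ring of four atoms. The product holds a new four-membered ring whose one double bond is C3-N1, and C5 and C9 are now saturated ring carbons joined to each other. Each of them is a stereocentre, and the drawing of the product assigns neither. Electronic energies in the gas phase, barriers from the minimum at the reactant end of the path; both levels on geometries from B3LYP-D3(BJ)/def2-SVP. This step's barrier is 54.4 kcal/mol at B3LYP/def2-SVP and 54.8 kcal/mol at B3LYP-D3(BJ)/def2-SVP: it moves by +0.4 kcal/mol. Of its class 289 steps are computed alike: for them that move has a median of -0.3 kcal/mol, and eight of ten lie between -0.8 kcal/mol and +0.1 kcal/mol: this step lies over the upper end of that span. In the median the class hardly moves, by -0.3 kcal/mol: what matters is the allowance; for a next step computed alike expect the barrier at B3LYP-D3(BJ)/def2-SVP within 0.5 kcal/mol of its barrier at B3LYP/def2-SVP plus the class's median: the sum lay that near in eight of ten or more of the steps counted. Taken as it is, this step's barrier at B3LYP/def2-SVP misses the one at B3LYP-D3(BJ)/def2-SVP by 0.4 kcal/mol; the class's median added gives a sum of 54.1 kcal/mol, 0.7 kcal/mol away: outside the allowance; here the barrier at B3LYP/def2-SVP taken as it is lies nearer than the sum. The 289 steps counted include this step.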